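A: The forecaster thought at first sight that dinitrogen would leave the azo bridge and that the remaining six-membered ring would relax into a conjugated one.

B: Which atoms does that touch?

A: The labelled reactant is `C[C@@]1(C(F)(F)F)C[C@:5]2(C)[N:3]=[CH:7][C@H:8]1[N:9]=[N:6]2`. C5 and C8 are joined by three bridges of two atoms each: N3 and C7, N6 and N9, and a methylene with a quaternary carbon. C5 carries a methyl group. C8 carries a hydrogen, and its neighbour, the quaternary carbon, carries a methyl group and the trifluoromethyl group. C5-N6 and N9-C8 break. C5-N3 rises to a double bond, C7-N3 drops to a single bond, and C8-C7 rises to a double bond. N6 and N9 leave as `N#N`, and the ring that stays behind is `CC1=NC=C[C@](C)(C(F)(F)F)C1`.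

A: The step drawn here, read from left to right, is a retro-Diels-Alder loss of dinitrogen from the bicyclic adduct of an azine and an alkene.

B: Do the two bridgeheads behave alike?

A: The forecaster reasoned that they would differ. The forecaster thought that the methyl group and the lone pair of N3 should support the electron deficiency developing at C5. The forecaster expected the trifluoromethyl group next door to make C8 slightly less willing to loosen its bond. The forecaster concluded that C5-N6 would be stretched further than N9-C8.

B: And the place of the saddle point on the path?

A: The forecaster argued that a product side so strongly downhill should keep the transition state from coming late. The ring should be partly flattened, and the nitrogen-nitrogen bond should be partly shortened. The forecaster concluded that the position would be central.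

B: The height of the climb?

A: The forecaster assumed that azo extrusions from saturated frames would demand heating. The forecaster reasoned that the imine should lower the cost through conjugation in the product, and that heating should still be needed.

B: Now the calculation. Where do the two breaking bonds start?

A: The optimised structure has C5-N6 at 1.52 Å at the reactant end of the path and N9-C8 at 1.51 Å.

B: And at the saddle point?

A: The computed geometry has C5-N6 at 1.80 Å at the transition state. The forecast of 2.20 Å for C5-N6 came out 0.40 Å too long. The other breaking bond comes with N9-C8 at 1.85 Å. The forecast of 2.05 Å for N9-C8 came out 0.20 Å too long. Side by side, C5-N6 at the transition state, 1.80 Å, is shorter than N9-C8, 1.85 Å.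

B: And the bonding at that point?

A: By bond order is meant the Wiberg bond order in the IAO basis, by charge the IAO charge, at B3LYP-D3(BJ)/def2-SVP. The bond order of C5-N6 at the transition state, 0.57, and that of N9-C8, 0.57, are about the same. C5-N6 has made 38% of its change in bond order at the transition state, and N9-C8 has made 39% of its change in bond order. The two breaking bonds have made 38% of their change in bond order on average. The blind forecast that the transition state would be central does not hold: this is an early transition state.

B: Do the two breaking bonds keep pace along the path?

A: Along the path N9-C8 and C5-N6 change together, and along the path the bonds change in one stage. N9-C8 and C5-N6 are about equally far along at the transition state, and the saddle point has a synchronicity of 0.98 at the transition state.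

B: What of the bonds that change order?

A: In the ring the computed structure has C5-N3 with a bond order of 1.24 at the transition state, C8-C7 with a bond order of 1.24 and C7-N3 with a bond order of 1.59. The departing nitrogens show N6-N9 with a bond order of 2.33.

B: Now the energies.

A: Unless something else is named, an energy here is a free energy (low modes after Grimme, 1 atm) at ωB97M-V/def2-TZVP on geometries from B3LYP-D3(BJ)/def2-SVP in the gas phase, and a barrier is counted from the reactant at its lowest located minimum. The overall step comes with a -52.5 kcal/mol reaction energy in free energy (low modes after Grimme, 1 atm) between the separate, relaxed molecules of the two sides at ωB97M-V/def2-TZVP//B3LYP-D3(BJ)/def2-SVP in the gas phase.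

B: What does a surrounding continuum do to the climb?

A: Going from the gas phase to the SMD (solvation model based on density) continuum model of acetonitrile at B3LYP-D3(BJ)/def2-SVP, in electronic energy, raises the barrier, counted from the reactant at its lowest located minimum, by 1.8 kcal/mol. Next, going from the gas phase to the SMD (solvation model based on density) continuum model of toluene at B3LYP-D3(BJ)/def2-SVP, in electronic energy, moves the barrier, counted from the reactant at its lowest located minimum, by 0.8 kcal/mol, which counts as about the same.

B: And the barrier itself?

A: Keeping the structures of the saddle point and of the minima on both sides as B3LYP-D3(BJ)/def2-SVP gave them, the barrier in free energy (low modes after Grimme, 1 atm) above the reactant at its lowest located minimum in the gas phase is 4.9 kcal/mol at B3LYP-D3(BJ)/def2-SVP, 4.8 kcal/mol at B3LYP-D3(BJ)/6-31G(d), 7.4 kcal/mol at PBE0-D3(BJ)/def2-TZVP, 9.7 kcal/mol at ωB97X-D/def2-SVP and 8.3 kcal/mol at ωB97M-V/def2-TZVP. The blind forecast of 34.0 kcal/mol for the barrier in free energy (low modes after Grimme, 1 atm) above the reactant at its lowest located minimum at ωB97M-V/def2-TZVP//B3LYP-D3(BJ)/def2-SVP in the gas phase came out 25.7 kcal/mol too high.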